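Take a look at the step as drawn: `c1c2ccccc2c(C[N:6](CCC#CC(C)(C)C)C)cc1.[CH3:1][Cl:7]>>c1ccc(c2ccccc12)C[N+:6]([CH3:1])(CCC#CC(C)(C)C)C.[Cl-:7]`. What sits on the reacting atoms? N6 carries three carbon groups: a methyl group, a methylene group joined to a naphthalene ring system, and a two-carbon chain leading to an alkyne capped by a tert-butyl group. C1 carries three hydrogens and Cl7. Which bonds change? N6-C1 forms and C1-Cl7 breaks. In the product, N6 bears a formal positive charge and Cl7 is a chloride ion. The change drawn is a halide displacement at carbon by a tertiary amine.

Now you have three questions. How high is the barrier of this step? What becomes of that number when you change the kind of energy? And from where do you count it?

Let us fix the convention: the measure is gas-phase electronic energy, from the separate molecules, if nothing else is said. Both geometries and energies were produced by a neural network potential, OrbMol v2. For this step you get a 25.7 kcal/mol barrier above the separate molecules, in electronic energy. The path began from one starting conformer.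

Next, the kind of energy. One term needs defining: low modes after Grimme means that each vibration's entropy lies between that of a harmonic oscillator and that of a free rotor, with softer vibrations closer to the rotor, while zero-point energy and enthalpy stay harmonic. What does the change of kind do here? Free energy (1 atm, 298 K, Grimme's treatment of low modes) in place of electronic energy lifts the barrier measured from the separate molecules by 12.7 kcal/mol. You can write the same saddle point as a 38.4 kcal/mol barrier above the separated molecules, in free energy.

Finally, from where do you count? With two partners you have two zeros: the isolated molecules, and the minimum in which the substrate and the chloromethane lie side by side. How far apart are those zeros? Counting from the partners' complex instead of the isolated molecules adds 2.8 kcal/mol to the electronic barrier. The saddle point then carries a 28.5 kcal/mol barrier above the two partners' complex, in electronic energy. Its counterpart in the other kind of energy is a 31.8 kcal/mol barrier above the two partners' complex, in free energy. The potential was trained to match ωB97M-V with def2-TZVPD.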